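Two ketenes stand on the left of this reaction, one with only hydrogen on its terminal carbon, the other with a bromine there: `O=[C:8]=[CH2:4].BrC=[C:2]=[O:6]>>O=[C:8]1[CH2:4]/[C:2](=C/Br)[O:6]1`. The step drawn here, read from left to right, is a [2+2] cycloaddition of two ketenes to a 4-alkylidene beta-lactone (the diketene type).

What does the first molecule bring? `[CH2:4]=[C:8]=O` is the parent ketene. C4 is its methylene end, a carbon with two hydrogens and a double bond to C8. C8 is the central carbon of the chain: it carries a second double bond, to the oxygen, and it bears neither hydrogen nor any other group.

What does the second molecule bring? `[O:6]=[C:2]=CBr` is bromoketene. Its central carbon is C2, and O6 is the oxygen doubly bonded to it. The bromine sits on the terminal carbon, which also bears one hydrogen and is doubly bonded to C2. That carbon is one bond away from C2 and takes no part in the bonds that change, so the halogen stands next to a reacting atom and on none of them.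

Which bonds change? Two bonds form, and each joins one ketene to the other. C4-C2 forms between the methylene end of the parent ketene and the central carbon of bromoketene. C8-O6 forms between the central carbon of the parent ketene and the oxygen of bromoketene. C4-C8 drops to a single bond, and C2-O6 drops to a single bond.

What is new in the product? `O=[C:8]1[CH2:4]/[C:2](=C/Br)[O:6]1` holds a four-membered ring of three carbons and one oxygen. C8 bears the carbonyl oxygen outside that ring, and C2 bears the double bond to the carbon with the bromine.

Geometries from B3LYP-D3(BJ)/def2-SVP; on them electronic energies in the gas phase, barriers from the separated molecules. 16.9 kcal/mol at M06-2X/def2-TZVP, 16.3 kcal/mol at ωB97M-V/def2-TZVP: this step's barrier moves by -0.6 kcal/mol between the two. In its class, 266 steps computed alike, the same change comes to -0.9 kcal/mol in the median and to between -1.8 kcal/mol and -0.3 kcal/mol in eight of ten: this step lies inside that span. A next step of this class computed alike: its barrier at M06-2X/def2-TZVP plus the class's median, give or take 0.9 kcal/mol, is what to expect at ωB97M-V/def2-TZVP: it held in eight of ten or more of these steps. Tried on this step: 16.0 kcal/mol expected, 16.3 kcal/mol found at ωB97M-V/def2-TZVP: off by 0.3 kcal/mol, inside the allowance.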